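`O=C([NH:6]c1c(C)c(-c2c(OC[CH2:5][N:4]([C:3](=[O:7])[C:1]#C)[CH3:2])c(N)ncn2)cc(c1)F)c1c(F)cc(cc1)C1CC1`

The part that moves is the bond C3-N4, between the carbonyl carbon C3, which carries the oxygen O7 and the alkynyl carbon C1, and the nitrogen N4, which carries the methyl C2 and the methylene C5. Here is the whole molecule:

`O=C([NH:6]c1c(C)c(-c2c(OC[CH2:5][N:4]([C:3](=[O:7])[C:1]#C)[CH3:2])c(N)ncn2)cc(c1)F)c1c(F)cc(cc1)C1CC1`

The step is a rotation around the bond from carbon to nitrogen in a tertiary amide. From C5 a chain runs through an ether oxygen to an aminopyrimidine ring, and that ring holds a fluorinated, methylated phenyl ring bearing an anilide whose hydrogen is H6. At the start C5 stands on the side of O7, and at the end C2 does. The neural network potential OrbMol v2 supplied the energies and coordinates.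

Working from the drawing, the kind of step and a note on the starting form, with no number in hand, the forecaster began with the amide link C3-N4, where turning meant breaking the overlap between the nitrogen lone pair and the carbonyl. The alkynyl group looked slim and electron-withdrawing, which made the carbonyl carbon hungrier for that lone pair, pushed the barrier up a little and left no ground-state strain to release on the way over. The methyl C2 and the methylene C5 were about the same size, so the forecaster let the long chain on C5 decide between the rotamers. That chain seemed to fold back, and the named hydrogen H6 suggested a hydrogen bond to O7 at the start. The forecaster judged that this contact weakened at the transition state, where O7 became a poorer acceptor, and that this added a little to the barrier. After the turn the chain lay on the far side of O7, part of the stabilisation was likely lost, and the end was placed slightly above the start. At the transition state the axis was expected to lose its double-bond character and stretch.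

The scale is gas-phase electronic energy, from the starting minimum. The computation returns a climb of 18.4 kcal/mol to the saddle point. The barrier comes from a single starting conformer. The same energies give 16.4 kcal/mol for the reverse step. The second minimum sits 2.0 kcal/mol above the first.

Now the geometry. C3-N4 goes from 1.35 Å at the start to 1.44 Å in the transition state and to 1.36 Å at the end. At the start the total of the bond angles around N4 is 360°, at the transition state about 330°, at the end 360°. C3-O7 measures 1.20 Å at the saddle point, against 1.22 Å at the start and 1.22 Å at the end. C3-C1 runs from 1.46 Å at the start to 1.45 Å at the saddle point and to 1.47 Å at the end. OrbMol v2 imitates ωB97M-V in def2-TZVPD.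

Next come the torsions. At the start the torsion angle O7-C3-N4-C2 is about -175°, at the saddle point 63°, at the end about 0°. At the saddle point the torsion O7-C3-N4-C5 comes to -61°; it is about 0° at the start and about 180° at the end. At the transition state both groups on N4 lean toward O7, one on each face of the carbonyl plane. Only one of the two paths over the top was computed. At the transition state the distance H6···O7 comes to 3.8 Å; it is 2.2 Å at the start and 6.4 Å at the end.

Now for the verdicts on the forecast. For the barrier the forecast was 19.5 kcal/mol, 1.1 kcal/mol too high. The guess of 1.0 kcal/mol for the end minus the start came out 1.0 kcal/mol too low. The guess of 1.44 Å for the axis at the transition state met the computed value.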